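`C[C:4](=[O:6])[C:2](C(F)F)=[C:7]=[O:3].FC(F)(F)[CH:9]=[O:1]>>C[C:4]1=[C:2](C(F)F)[C:7](=[O:3])[O:1][C@H:9](C(F)(F)F)[O:6]1`

`C[C:4](=[O:6])[C:2](C1CCC1)=[C:7]=[O:3].FC(F)(F)[CH:9]=[O:1]>>C[C:4]1=[C:2](C2CCC2)[C:7](=[O:3])[O:1][C@@H:9](C(F)(F)F)[O:6]1`

The two reactions drawn here belong to one class: read from left to right, each is a [4+2] cycloaddition of an alpha-oxoketene with a carbonyl compound to a 1,3-dioxin-4-one.

Single change to keep in mind: the group on C2 is difluoromethyl in the difluoromethyl member and cyclobutyl in the cyclobutyl member, and the rest of the two drawings is identical apart from the configuration drawn at C9 in the products, which is arbitrary, since each reaction gives both enantiomers. Each ketene carries an acetyl group on C2: C4 with its oxygen O6 and a methyl group. C2 is also double-bonded to the ketene carbon C7, which ends in O3. The partner in both members is trifluoroacetaldehyde, its carbonyl made of C9 and O1, with a hydrogen and the trifluoromethyl group on C9.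

Bond bookkeeping, the same for both members: two bonds form, O6-C9 and C7-O1. No atom pair comes fully apart as drawn. C9-O1 drops to a single bond, O6-C4 drops to a single bond, C2-C7 drops to a single bond, and C4-C2 rises to a double bond.

Where the changed group sits: on C2, which gets no new bond partner, since neither forming bond ends there. C2 is bonded directly to C7, one end of C7-O1, and to C4.

Products: each one holds a six-membered ring. Its atoms run C4, C2, C7, O1, C9, O6 and back to C4. The methyl group stays on C4, the changed group on C2, O3 on C7 as a carbonyl oxygen, and the hydrogen and the trifluoromethyl group on C9.

The barriers are given in electronic energy, in the gas phase; at 1.0 kcal/mol or less a gap counts as too close to call; one set of geometries, from B3LYP-D3(BJ)/def2-SVP, serves both levels; the two barriers have the same kind of zero: the separated molecules.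

At M06-2X/def2-TZVP the barrier is 5.6 kcal/mol for the difluoromethyl member and 6.6 kcal/mol for the cyclobutyl member; with 1.0 kcal/mol between the two, the barriers are too close to call.

The difluoromethyl member's barrier stands at 3.9 kcal/mol and the cyclobutyl member's at 5.0 kcal/mol at ωB97M-V/def2-TZVP: the two lie 1.1 kcal/mol apart, and the difluoromethyl member has the lower barrier.

The barriers move by -1.7 kcal/mol for the difluoromethyl member and by -1.6 kcal/mol for the cyclobutyl member between M06-2X/def2-TZVP and ωB97M-V/def2-TZVP; the gap between the two, counted as the cyclobutyl member's barrier less the difluoromethyl member's, changes from +1.0 kcal/mol to +1.1 kcal/mol, by 0.1 kcal/mol.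

Among 628 counted pairs that 377 reactions of the class form, 1.3 kcal/mol is the median size of a barrier's move and 0.3 kcal/mol that of a gap's; eight of ten gaps move by 0.6 kcal/mol or less; 302 of the pairs have a gap that is called at M06-2X/def2-TZVP: at ωB97M-V/def2-TZVP the order is kept in 245 of these, turned round in none and too close to call in 57; this pair is one of those counted.

Should a further pair of this class come up, the gap at ωB97M-V/def2-TZVP is usually found within 0.6 kcal/mol of the gap at M06-2X/def2-TZVP; a single barrier is another matter: its median move, 1.3 kcal/mol, is at least twice the gap's, 0.3 kcal/mol; none of these numbers says how accurate either level is.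

Here the gap moves by 0.1 kcal/mol, which is within the allowance of 0.6 kcal/mol; the order of the two is too close to call at M06-2X/def2-TZVP and called at ωB97M-V/def2-TZVP, with the difluoromethyl member the lower.

How often such an estimate holds was counted on some computed cases of the class; for further cases it may hold less often.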